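Let us begin with the two drawn changes in `CC(C)[S:4][O:7][CH2:9][C:3]#[C:6]c1cccnc1>>CC(C)[S@:4](=[O:7])[C:6](c1cccnc1)=[C:3]=[CH2:9]`: C6-S4 is the new bond, and C9-O7 breaks. Now we walk along the skeleton on the left. S4 carries the isopropyl group and is joined to O7. O7 is joined to the methylene carbon C9, C9 is joined to C3, and C3 is joined by a triple bond to C6, which bears the pyridine ring. On the right, S4 is bonded to C6, and C6, C3 and C9 form the allene. Three other bonds change as drawn. C3-C9 rises to a double bond. O7-S4 rises to a double bond. C6-C3 goes from a triple bond to a double bond. At the transition state, the reacting atoms form a ring of five atoms.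

The step drawn here, read from left to right, is a [2,3]-sigmatropic rearrangement of a propargylic sulfenate to an allenyl sulfoxide.

What, then, do we mean by the barrier of this step? We have one saddle point and one reactant: how many numbers can we write beside them, and how far apart do they stand? We write one convention on the board: the setting, unless another is named: electronic energy, ωB97M-V/def2-TZVP//B3LYP-D3(BJ)/def2-SVP, the gas phase, with a barrier measured from the reactant at its lowest located minimum.

For the bare electronic energy, the calculation returns a barrier of 22.7 kcal/mol at ωB97M-V/def2-TZVP//B3LYP-D3(BJ)/def2-SVP in the gas phase, in electronic energy, above the reactant at its lowest located minimum. Our next term is a vibrational one. Zero-point energy is the vibrational energy that a molecule retains even at absolute zero. With that term included, we write down a barrier of 21.1 kcal/mol at ωB97M-V/def2-TZVP//B3LYP-D3(BJ)/def2-SVP in the gas phase, in electronic energy with zero-point energy, above the reactant at its lowest located minimum.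

Enthalpy is our next kind of energy, and here we have a barrier of 20.8 kcal/mol at ωB97M-V/def2-TZVP//B3LYP-D3(BJ)/def2-SVP in the gas phase, in enthalpy, above the reactant at its lowest located minimum. Free energy comes next on the board, as a barrier of 23.3 kcal/mol at ωB97M-V/def2-TZVP//B3LYP-D3(BJ)/def2-SVP in the gas phase, in free energy (harmonic, 1 atm), above the reactant at its lowest located minimum.

How much hangs on the treatment of the low modes? Here we find a barrier of 22.2 kcal/mol at ωB97M-V/def2-TZVP//B3LYP-D3(BJ)/def2-SVP in the gas phase, in free energy (low modes after Grimme, 1 atm), above the reactant at its lowest located minimum.

One choice remains open, the standard state. For the harmonic treatment, we now have a barrier of 23.3 kcal/mol at ωB97M-V/def2-TZVP//B3LYP-D3(BJ)/def2-SVP in the gas phase, in free energy (harmonic, 1 M), above the reactant at its lowest located minimum. For the treatment after Grimme, we have a barrier of 22.2 kcal/mol at ωB97M-V/def2-TZVP//B3LYP-D3(BJ)/def2-SVP in the gas phase, in free energy (low modes after Grimme, 1 M), above the reactant at its lowest located minimum.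

Where does the step lead? The step has a 5.9 kcal/mol reaction energy at B3LYP-D3(BJ)/def2-SVP in the gas phase, in electronic energy, between the minima at the two ends of the path. It also has a -2.1 kcal/mol reaction energy at ωB97M-V/def2-TZVP//B3LYP-D3(BJ)/def2-SVP in the gas phase, in electronic energy, between the minima at the two ends of the path.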